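`C[N+:5]([B-:7](F)(F)[CH2:6][C:4](C(F)(F)F)=[CH2:3])=[CH2:1]`

Start with the ring of six atoms in which the bonds change: C1, N5, B7, C6, C4 and C3. Here is the reaction as drawn: `C[N+:5]([B-:7](F)(F)[CH2:6][C:4](C(F)(F)F)=[CH2:3])=[CH2:1]>>C[N:5]([B:7](F)F)[CH2:1][CH2:3][C:4](C(F)(F)F)=[CH2:6]`. On the left, N5 carries a positive formal charge and a double bond to C1, B7 carries a negative formal charge and two fluorines, and C4 bears the trifluoromethyl group and a double bond to C3. Now compare the right side. C3-C1 forms and C6-B7 breaks. C4-C6 rises to a double bond, C3-C4 drops to a single bond, and N5-C1 drops to a single bond. The step drawn here, read from left to right, is a transfer of the allyl group from boron to the imine carbon within the adduct of an allylborane with an imine, over a ring of six, giving an aminoborane. At the saddle point, the calculation has the six atoms in a chair.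

How high is the barrier? And when you quote it, which number do you mean? Let's fix the ground rules: energies are given in electronic energy at ωB97M-V/def2-TZVP//B3LYP-D3(BJ)/def2-SVP in the gas phase and a barrier is counted from the reactant at its lowest located minimum, unless something else is named. On that footing, the calculation gives a barrier of 13.6 kcal/mol at ωB97M-V/def2-TZVP//B3LYP-D3(BJ)/def2-SVP in the gas phase, in electronic energy, above the reactant at its lowest located minimum.

What happens when you change the kind of energy? You reach a barrier of 13.6 kcal/mol at ωB97M-V/def2-TZVP//B3LYP-D3(BJ)/def2-SVP in the gas phase, in electronic energy with zero-point energy, above the reactant at its lowest located minimum. The next entry is a barrier of 12.9 kcal/mol at ωB97M-V/def2-TZVP//B3LYP-D3(BJ)/def2-SVP in the gas phase, in enthalpy, above the reactant at its lowest located minimum. Then you meet a barrier of 14.5 kcal/mol at ωB97M-V/def2-TZVP//B3LYP-D3(BJ)/def2-SVP in the gas phase, in free energy (harmonic, 1 atm), above the reactant at its lowest located minimum. For a dissolved substance, the standard state of a free energy is the reference concentration at which that free energy is quoted. Switch the reference and you have a barrier of 14.5 kcal/mol at ωB97M-V/def2-TZVP//B3LYP-D3(BJ)/def2-SVP in the gas phase, in free energy (harmonic, 1 M), above the reactant at its lowest located minimum. Now take the low modes. You find a barrier of 14.3 kcal/mol at ωB97M-V/def2-TZVP//B3LYP-D3(BJ)/def2-SVP in the gas phase, in free energy (low modes after Grimme, 1 atm), above the reactant at its lowest located minimum. With the other reference, you find a barrier of 14.3 kcal/mol at ωB97M-V/def2-TZVP//B3LYP-D3(BJ)/def2-SVP in the gas phase, in free energy (low modes after Grimme, 1 M), above the reactant at its lowest located minimum.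

What if you keep the geometries and change the level? With the saddle point and the minima on both sides kept as optimised at B3LYP-D3(BJ)/def2-SVP, the barrier in electronic energy above the reactant at its lowest located minimum in the gas phase comes to 9.4 kcal/mol at B3LYP-D3(BJ)/def2-SVP, 10.6 kcal/mol at B3LYP/6-31G(d), 8.8 kcal/mol at B3LYP-D3(BJ)/6-31G(d), 13.7 kcal/mol at ωB97X-D/6-311+G(d,p) and 13.6 kcal/mol at ωB97M-V/def2-TZVP. Now measure against the level of the geometries. Going from B3LYP-D3(BJ)/def2-SVP to B3LYP/6-31G(d)//B3LYP-D3(BJ)/def2-SVP, in electronic energy in the gas phase, raises the barrier, counted from the reactant at its lowest located minimum, by 1.2 kcal/mol. Next, going from B3LYP-D3(BJ)/def2-SVP to B3LYP-D3(BJ)/6-31G(d)//B3LYP-D3(BJ)/def2-SVP, in electronic energy in the gas phase, moves the barrier, counted from the reactant at its lowest located minimum, by 0.6 kcal/mol: the two values count as about the same. Finally, going from B3LYP-D3(BJ)/def2-SVP to ωB97X-D/6-311+G(d,p)//B3LYP-D3(BJ)/def2-SVP, in electronic energy in the gas phase, raises the barrier, counted from the reactant at its lowest located minimum, by 4.3 kcal/mol.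

And if you surround the molecule with a continuum? Going from the gas phase to a conductor-like polarizable continuum model of toluene at B3LYP-D3(BJ)/def2-SVP, in electronic energy, moves the barrier, counted from the reactant at its lowest located minimum, by 0.6 kcal/mol: the two values count as about the same. Next, going from the gas phase to the SMD (solvation model based on density) continuum model of toluene at B3LYP-D3(BJ)/def2-SVP, in electronic energy, moves the barrier, counted from the reactant at its lowest located minimum, by 0.6 kcal/mol: the two values count as about the same. Then, going from the gas phase to a conductor-like polarizable continuum model of acetonitrile at B3LYP-D3(BJ)/def2-SVP, in electronic energy, moves the barrier, counted from the reactant at its lowest located minimum, by 0.7 kcal/mol: the two values count as about the same. Lastly, going from the gas phase to the SMD (solvation model based on density) continuum model of acetonitrile at B3LYP-D3(BJ)/def2-SVP, in electronic energy, moves the barrier, counted from the reactant at its lowest located minimum, by 0.7 kcal/mol: the two values count as about the same.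

Where does the step lead? The path shows a -23.9 kcal/mol reaction energy at B3LYP-D3(BJ)/def2-SVP in the gas phase, in electronic energy, between the minima at the two ends of the path. The step has a -24.8 kcal/mol reaction energy at ωB97M-V/def2-TZVP//B3LYP-D3(BJ)/def2-SVP in the gas phase, in electronic energy, between the minima at the two ends of the path.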